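Notes to self, this one step, starting from the drawing: `C[C:8](=[O:7])[N-:3][N+:2]#[C:9]c1ccco1>>C[c:8]1[o:7][c:9](-c2ccco2)[n:2][n:3]1`. On the left stands an open chain. C8 carries a methyl group and the carbonyl oxygen O7, and it is joined to N3. N3 is joined to N2, and N2 is tied to C9 by a triple bond. The furan ring sits on C9, right at one reacting carbon, and the methyl group sits next to the carbonyl. Formal charges as drawn: minus on N3, plus on N2. The product holds a new five-membered ring beside the furan ring. Its atoms are C8, O7, C9, N2 and N3.

The step drawn here, read from left to right, is a ring closure of an N-acyl nitrile imine to a 1,3,4-oxadiazole.

By bond order is meant the Wiberg bond order in the IAO basis, by charge the IAO charge, at B3LYP-D3(BJ)/def2-SVP.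

One bond forms, C9-O7, and no bond breaks. The others only shift. C8-O7 drops to a single bond, N3-C8 gains double-bond character, and C9-N2 stands as a triple bond on the left and as a ring bond on the right. Both substituents stay on their carbons throughout.

Open questions for the saddle point. How close has O7 come to C9? How much of the new bond exists there, and what has happened to the carbonyl and to the triple bond? Has charge moved between the two closing atoms?

Distance comes up front. The optimised transition state has a C9-O7 distance of 2.32 Å at the transition state. Set against that stands a C9-O7 distance of 1.36 Å at the product end of the path.

Now the bond orders. C9-O7 has made 15% of its change in bond order at the transition state, and the saddle point is early. Around the closing ring the calculation has C9-O7 with a bond order of 0.20 at the transition state, C8-O7 with a bond order of 1.65 and N3-C8 with a bond order of 1.20. The other end of the chain has C9-N2 with a bond order of 2.13.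

Next, the charges on the two closing atoms, reactant beside saddle point. The oxygen end has -0.46 e on O7 at the reactant end of the path, then -0.45 e on O7 at the transition state. The carbon end has 0.06 e on C9 at the reactant end of the path, then 0.12 e on C9 at the transition state.

Last come the energies: how high is the climb, and where does the step end? Unless something else is named, an energy here is an electronic energy at PBE0-D3(BJ)/def2-TZVP on geometries from B3LYP-D3(BJ)/def2-SVP in the gas phase, and a barrier is counted from the minimum at the reactant end of the path. The calculation gives this ring closure a 4.7 kcal/mol barrier in electronic energy above the minimum at the reactant end of the path at PBE0-D3(BJ)/def2-TZVP//B3LYP-D3(BJ)/def2-SVP in the gas phase. For the end of the step, the computed value is a reaction energy in electronic energy between the minima at the two ends of the path at PBE0-D3(BJ)/def2-TZVP//B3LYP-D3(BJ)/def2-SVP in the gas phase that comes to -37.6 kcal/mol.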